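`c1ccc(O[C:7]2=[CH:5][C:1](=[O:4])[C:2](=[O:6])[O:10]2)cc1>>c1ccc(O[C:7]([CH:5]=[C:1]=[O:4])=[O:10])cc1.[C-:2]#[O+:6]`

`FC(F)[C:7]1=[CH:5][C:1](=[O:4])[C:2](=[O:6])[O:10]1>>FC(F)[C:7]([CH:5]=[C:1]=[O:4])=[O:10].[C-:2]#[O+:6]`

Read from left to right, both reactions drawn here are of one class: each is a loss of carbon monoxide from a furan-2,3-dione to an alpha-oxoketene.

The single change between the two structures is the group on C7: the phenoxy member carries a phenoxy group there, bonded to C7 through its oxygen, and the difluoromethyl member carries a difluoromethyl group, bonded to C7 through its carbon. Each reactant is a five-membered ring of four carbons and one oxygen. Going round from O10, the ring passes through C2, which bears the carbonyl oxygen O6; C1, which bears the carbonyl oxygen O4; C5, which bears a hydrogen; and C7, which is double-bonded to C5 and joined to O10. In both reactions O10-C2 and C2-C1 break, and no new bond forms between atoms that were apart. C2 leaves with O6 as carbon monoxide. In the open chain, O10-C7 rises to a double bond, C5-C7 drops to a single bond, and C1-C5 rises to a double bond, with C1 doubly bonded to both C5 and O4; in the carbon monoxide, C2-O6 rises to a triple bond. C7, the atom that bears the changed group, keeps all its neighbours and stands next to O10, an atom that loses a bond. Besides carbon monoxide, the phenoxy member gives a ketene with a phenyl ester at C7, and the difluoromethyl member gives a ketene with a difluoromethyl ketone at C7.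

A barrier means, for both members, the height above the reactant at its lowest located minimum; the energies at both levels rest on the geometries optimised at B3LYP-D3(BJ)/def2-SVP; electronic energy and the gas phase hold for every barrier here; no lower barrier is named where the two lie within 1.0 kcal/mol. For the phenoxy member the barrier at M06-2X/def2-TZVP is 19.7 kcal/mol, for the difluoromethyl member it is 25.2 kcal/mol; the gap is 5.5 kcal/mol, and the lower barrier is the phenoxy member's. The phenoxy member's barrier stands at 19.1 kcal/mol and the difluoromethyl member's at 24.6 kcal/mol at ωB97M-V/def2-TZVP: the two lie 5.5 kcal/mol apart, and the phenoxy member has the lower barrier. Set against M06-2X/def2-TZVP, ωB97M-V/def2-TZVP moves the phenoxy member's barrier by -0.6 kcal/mol and the difluoromethyl member's by -0.6 kcal/mol; the gap, the difluoromethyl member's barrier less the phenoxy member's, stays at +5.5 kcal/mol: no move, to the tenth. Among 345 counted pairs that 238 reactions of the class form, the median size of a barrier's move is 1.2 kcal/mol, that of a gap's move 0.2 kcal/mol; 0.6 kcal/mol or less holds for eight of ten gaps; counted over the 196 pairs whose gap is called at M06-2X/def2-TZVP: the same order at ωB97M-V/def2-TZVP in 186, the other order in none, too close to call in 10; this pair is one of those counted. Turning to a further pair of the class, the gap at ωB97M-V/def2-TZVP is usually found within 0.6 kcal/mol of the gap at M06-2X/def2-TZVP; against a gap's 0.2 kcal/mol, a barrier's own median move is 1.2 kcal/mol: twice as much or more; what is counted is how the change of level carries through a pair, not the error of either level. This pair's gap moves by 0.0 kcal/mol, within the 0.6 kcal/mol that eight of ten keep; the order of the two holds, with the phenoxy member the lower at M06-2X/def2-TZVP as at ωB97M-V/def2-TZVP.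

How often such an estimate holds was counted on some computed cases of the class; for further cases it may hold less often.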